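Once a diazo carbon and an imine carbon begin to bond, how far has each of the two new bonds come at the saddle point, and how high does that saddle point stand? The reaction as drawn is `CC[CH:1]=[N+:5]=[N-:8].C[C:4](C)=[N:2]CC#N>>CC[C@@H:1]1[N:5]=[N:8][N:2](CC#N)[C:4]1(C)C`. The step drawn here, read from left to right, is a 1,3-dipolar cycloaddition of a diazo compound to an imine. Partner A is `CC[CH:1]=[N+:5]=[N-:8]`, which bears C1, N5 and N8, and partner B is `C[C:4](C)=[N:2]CC#N`, which bears N2 and C4.

The drawing settles the groups. C1 carries an ethyl group and one hydrogen, C4 carries two methyl groups, and N2 carries the cyanomethyl group. Two bonds form, C1-C4 and N8-N2, and the product holds a five-membered ring of C1, N5, N8, N2 and C4. C1-N5 and C4-N2 each drop to a single bond. N5-N8 is drawn double on both sides.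

Which partner gives electrons to the other? Two frontier pairings are open to these molecules: the gap from the HOMO of partner B to the LUMO of partner A at B3LYP-D3(BJ)/def2-SVP, 5.9 eV, is larger than the gap from the HOMO of partner A to the LUMO of partner B at B3LYP-D3(BJ)/def2-SVP, 5.1 eV. The charges are IAO charges and the bond orders are of Wiberg's kind, in the IAO basis, at B3LYP-D3(BJ)/def2-SVP. At the carbon end of partner A, the calculation has C1 with a charge of -0.25 e at the reactant end of the path and C1 with a charge of -0.12 e at the transition state. On partner B, the atom that N8 must reach appears as N2 with a charge of -0.30 e at the reactant end of the path and N2 with a charge of -0.35 e at the transition state.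

What does the saddle point look like? The optimised structure, with a single imaginary frequency of 402i cm-1, has lengths of 2.08 Å for C1-C4 and 2.19 Å for N8-N2 at the transition state. The finished ring has a C1-C4 distance of 1.55 Å at the product end of the path and an N8-N2 distance of 1.37 Å. How far has each new bond come? The saddle point carries a C1-C4 bond order of 0.46 at the transition state and an N8-N2 bond order of 0.31. C1-C4 has made 48% of its change in bond order, and N8-N2 has made 27% of its change in bond order. At the transition state, C1-C4 is further along than N8-N2. The three bonds within the old frameworks stand at a C1-N5 bond order of 1.17 at the transition state, a C4-N2 bond order of 1.44 and an N5-N8 bond order of 2.34. The two forming bonds have made 38% of their change in bond order on average, and this is an early transition state. The path runs in one stage.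

How high is the saddle point, and where does the step end? What follows is electronic energy at ωB97M-V/def2-TZVP on geometries from B3LYP-D3(BJ)/def2-SVP in the gas phase wherever nothing else is named, with each barrier counted from the separated molecules. The climb comes out as a 15.9 kcal/mol barrier in electronic energy above the separated molecules at ωB97M-V/def2-TZVP//B3LYP-D3(BJ)/def2-SVP in the gas phase. For the finished ring, the calculation gives a -28.9 kcal/mol reaction energy in electronic energy between the separate, relaxed molecules of the two sides at ωB97M-V/def2-TZVP//B3LYP-D3(BJ)/def2-SVP in the gas phase.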